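`[CH2:3]=[S+:2][O-:1].O=C(C1CC1)[CH:6]=[CH2:8]`

You have two bonds to make here, C3-C8 and O1-C6, and you can find all four atoms in the reaction as drawn: `[CH2:3]=[S+:2][O-:1].O=C(C1CC1)[CH:6]=[CH2:8]>>O=C(C1CC1)[C@@H:6]1[O:1][S:2][CH2:3][CH2:8]1`. The step drawn here, read from left to right, is a 1,3-dipolar cycloaddition of a sulfine (a thiocarbonyl oxide) to an alkene. What are you looking at on the left? One partner is the sulfine `[CH2:3]=[S+:2][O-:1]`: C3, a methylene end, is doubly bonded to S2, and S2, drawn with a positive charge, carries O1, drawn with a negative charge. The other partner is the ketone `[CH2:8]=[CH:6]C(=O)C1CC1`: C8, another methylene end, is doubly bonded to C6, and C6 bears one hydrogen and the carbonyl group, whose carbon also holds a cyclopropyl ring. And on the right? You have one molecule, `O=C(C1CC1)[C@H:6]1[CH2:8][CH2:3][S:2][O:1]1`, with a saturated five-membered ring of O1, S2, C3, C8 and C6. What becomes of the double bonds? No bond breaks as drawn: C3-S2 drops to a single bond, and C8-C6 drops to a single bond. The new bond C3-C8 joins the two methylene carbons, and the new bond O1-C6 puts oxygen on the carbon that carries the carbonyl group. The product is drawn with no formal charges, and C6 is now a stereocentre with one defined configuration. The energies are electronic, in the gas phase; the geometries come from B3LYP-D3(BJ)/def2-SVP and stay the same at both levels; each reaction energy is taken between the separate, relaxed molecules of the two sides. This step's reaction energy is -40.0 kcal/mol at B3LYP/def2-SVP and -46.9 kcal/mol at B3LYP-D3(BJ)/def2-SVP: the reaction energy shifts by -6.9 kcal/mol. Among the 512 steps counted for this class, shifts run from -11.6 kcal/mol to -7.4 kcal/mol in eight cases of ten, with a median of -9.6 kcal/mol; among those counted, this step lies over that span. For a further step in this class, the class's rule gives that step's reaction energy at B3LYP-D3(BJ)/def2-SVP as the one at B3LYP/def2-SVP less 9.6 kcal/mol, give or take 2.2 kcal/mol (how far that span reaches from its median); it is the shift's spread that the margin measures: how near either level comes to the true value is another matter. On this step: -40.0 kcal/mol less 9.6 kcal/mol gives -49.6 kcal/mol, against -46.9 kcal/mol at B3LYP-D3(BJ)/def2-SVP; the difference, 2.7 kcal/mol, is outside the margin. Oxidised sulfur needs a larger basis than def2-SVP. This step's reaction energy is better taken from ωB97M-V/def2-TZVP, which on the same geometries gives -37.4 kcal/mol.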